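In the reaction `C[C:3]1=[C:2](C)[C@@H:7]2[CH:11]=[C:6](C(F)(F)F)[C@H:1]1[C:5](=O)[O:10]2>>O=[C:5]=[O:10].C[c:3]1[cH:1][c:6](C(F)(F)F)[cH:11][cH:7][c:2]1C`, one hydrogen sits on C1 and one on C7, and these two carbons each lose a bond. C5 carries a carbonyl oxygen and is linked through O10 to C7. C1 has C6 as a neighbour, and C6 bears the trifluoromethyl group. C7 has C11 as a neighbour, and C11 bears a hydrogen. The remaining neighbours, C3 of C1 and C2 of C7, each bear a methyl group.

The step drawn here, read from left to right, is a retro-Diels-Alder loss of carbon dioxide from the bicyclic adduct of a 2-pyrone and an alkyne.

What is the molecule on the left? It is a single bicycle with C1 and C7 as its bridgeheads, joined by three bridges of two atoms each. One bridge is C3 and C2, with a double bond between them. A second is C6 and C11, also with a double bond between them. The third is the ester unit of C5 and O10.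

What stands on the right? There are two separate molecules. One is carbon dioxide, `O=[C:5]=[O:10]`, built from C5, O10 and the carbonyl oxygen. The other is `C[c:2]1[cH:7][cH:11][c:6](C(F)(F)F)[cH:1][c:3]1C`, a benzene ring whose six carbons run C3, C1, C6, C11, C7, C2.

Which bonds are gone, and which are new? C1-C5 breaks and C7-O10 breaks. No new bond appears between atoms that were apart on the left. O10-C5 rises to a double bond. C1-C6, C1-C3, C11-C7 and C7-C2 gain double-bond character, and C6-C11 and C3-C2 become bonds of the benzene ring.

The comparison is of electronic energies in the gas phase; each reaction energy is taken between the separate, relaxed molecules of the two sides; the geometries come from B3LYP-D3(BJ)/def2-SVP and stay the same at both levels. For this step the calculation gives a reaction energy of -50.6 kcal/mol at B3LYP/def2-SVP and of -45.0 kcal/mol at B3LYP-D3(BJ)/def2-SVP; that is a shift of +5.6 kcal/mol. Over 367 counted steps of this class, the median shift is +5.7 kcal/mol and eight of ten fall between +5.4 kcal/mol and +6.4 kcal/mol; this step is among those counted and lies inside that span. As to a further step of the class, the class's rule gives that step's reaction energy at B3LYP-D3(BJ)/def2-SVP as the one at B3LYP/def2-SVP plus 5.7 kcal/mol, give or take 0.7 kcal/mol (how far that span reaches from its median); the margin tells how well the one level can stand in for the other in this class, not how accurate either is. On this step: -50.6 kcal/mol plus 5.7 kcal/mol gives -44.9 kcal/mol, where B3LYP-D3(BJ)/def2-SVP gives -45.0 kcal/mol; the difference, 0.1 kcal/mol, is inside the margin.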